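Which groups sit on the reacting atoms in `C=C/[CH:5]=[N+:6](/C)[O-:8].O=[N+]([O-])/[CH:2]=[CH:1]/C(F)(F)F>>C=C[C@@H:5]1[N:6](C)[O:8][C@@H:2]([N+](=O)[O-])[C@@H:1]1C(F)(F)F`?

As drawn, from left to right, this step is a 1,3-dipolar cycloaddition of a nitrone to an alkene.

In the nitrone, C5 bears a vinyl group and one hydrogen and is doubly bonded to N6. N6 bears a methyl group and O8, with a formal positive charge on N6 and a formal negative charge on O8. In the alkene, C2 bears the nitro group and C1 the trifluoromethyl group, each beside one hydrogen, and these two groups are drawn trans across the C1-C2 double bond.

Which bonds are new? C5-C1 forms, joining the nitrone carbon to the alkene carbon with the trifluoromethyl group. O8-C2 forms, joining the nitrone oxygen to the alkene carbon with the nitro group.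

What becomes of the two double bonds? C5-N6 drops to a single bond, and C1-C2 drops to a single bond. The product carries neither of the formal charges drawn on N6 and O8.

What does the product look like? C5, N6, O8, C2 and C1 make up a five-membered ring. C5, C1 and C2 are each bonded to four different groups, and the product is drawn with a defined configuration at all three.

What shape has the saddle point? The reacting atoms there form a ring of five atoms, and the arrangement is endo, with the nitro group as the reference group.

Every barrier is taken from the separated molecules; a solvent model enters by single points alone, on the geometries optimised in the gas phase; the barriers told here are electronic energies, all at B3LYP-D3(BJ)/def2-SVP. This step's barrier is 2.3 kcal/mol in the gas phase and 5.6 kcal/mol in a conductor-like polarizable continuum model of acetonitrile, and the shift is +3.3 kcal/mol. Among the steps counted for the class, 489 in all, a median shift of +3.0 kcal/mol is found, and a span of +1.6 kcal/mol to +4.4 kcal/mol for eight of ten; this step belongs to those counted and lies within that span. If a further step of this class is in question, the estimate of the barrier in the conductor-like model of acetonitrile is the value in the gas phase plus 3.0 kcal/mol; the margin that goes with the estimate is 1.4 kcal/mol (so far does the span reach from its median); no error of a continuum model is in that margin, only the spread of the shift. Taking this step as the case, 2.3 kcal/mol plus 3.0 kcal/mol is 5.3 kcal/mol; the calculation in the conductor-like model of acetonitrile gives 5.6 kcal/mol; the gap, 0.3 kcal/mol, lies inside the margin; with nothing added the gap would be 3.3 kcal/mol.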